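We start with the rings: a cyclohexane, a piperidine bearing a methyl group, and an oxygen-containing ring with a ketone, an alkene and a methoxy group. Here is the molecule: `C1(C(=O)[C@H:6]([CH:4]2[CH2:7][CH2:3][CH2:2][CH2:5][CH2:1]2)O[C@H](OC)C=1)CN1CCC[C@@H](C)C1`. C4 of the cyclohexane bonds directly to C6 of the oxygen-containing ring, and a methylene bridge ties the piperidine nitrogen to an alkene carbon of that ring. C6 carries the ring oxygen on one side and the ketone carbon on the other. Behind the energies and structures stands a neural network potential, OrbMol v2. We follow the atoms C4-C1-C5-C2-C3-C7, which make up the cyclohexane. The step is a cyclohexane ring passing out of its chair. In the chair, C6 on C4 is equatorial.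

The forecaster saw a plain saturated carbocycle whose only substituent sat at C4, with C1, C5, C2, C3 and C7 all unsubstituted methylene carbons, and took the parent ring as the guide to the cost. Leaving the chair meant passing through a half-chair-like region where torsions around C1-C5, C5-C2 and neighbouring bonds became nearly eclipsed, and that torsional strain was judged to set the barrier. The C6 group began in comfort, and the forecaster placed it in the twist-boat at a roomy, nearly isoclinal site, away from the flagpole-like hydrogens. Gauche contacts between the ring oxygen or carbonyl at C6 and C1 or C7 were thought to add a small penalty, partly relieved by rotation about the C4-C6 bond. The methoxy group and the piperidine arm were judged too remote to matter. The forecast therefore put the barrier just above the parent value, with the twist-boat lying well above the chair.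

Now we turn to the calculation. The two minima are a chair and a boat-like form. At the transition state the ring's puckering amplitude comes to 0.58 Å; it is 0.57 Å in the chair and 0.71 Å in the boat-like form. The potential mimics ωB97M-V in def2-TZVPD. We now read off the energies. Counting starts at the first minimum, in gas-phase electronic energy. The path requires a climb of 10.5 kcal/mol to the saddle point. The path was followed from a single initial conformer. The forecast of 10.9 kcal/mol for the barrier was 0.4 kcal/mol too high. The end lies 7.3 kcal/mol above the start. The forecast of 6.0 kcal/mol for the end minus the start lay 1.3 kcal/mol too low. On the board we also write a return barrier of 3.2 kcal/mol. This is the first leg of a ring inversion; the way on to the other chair was not computed.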